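What sits around the reacting atoms of `C[CH:5](C)[CH:2](N)[CH:3]=O`? C2 carries the amino group and one hydrogen. It is bonded on one side to C3, the carbon of the aldehyde group, and on the other to C5. C5 carries one hydrogen, named H5, and two methyl groups. The same molecule with a methyl carbon labelled is `C[CH:5]([CH3:6])[CH:2](N)[CH:3]=O`, where that carbon is C6. H5 and C6 both sit on C5, and each stands three bonds from C3.

Which bonds can change? In both channels C2-C3 breaks, C2-C5 rises to a double bond, and the group taken from C5 is bonded to C3 in the product. Channel 2 is drawn as `C[CH:5](C)[CH:2](N)[CH:3]=O>>C[C:5](C)=[CH:2]N.O=[CH2:3]`. C5-H5 breaks and C3-H5 forms, giving `CC(C)=CN` and `C=O`. Channel 1 is drawn as `C[CH:5]([CH3:6])[CH:2](N)[CH:3]=O>>C/[CH:5]=[CH:2]\N.O=[CH:3][CH3:6]`. C5-C6 breaks and C6-C3 forms, giving `C/C=C\N` and `CC=O`. In each channel the reacting atoms form a ring of four atoms at the transition state.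

What would one expect from these structures? The forecaster reasoned that the group handed across to C3 would decide the matter. It thought that a small hydrogen could bridge C5 and C3 and keep partial bonding to both. It judged that bending C5-H5 toward C3 would cost little. It expected that a methyl carbon would have to bring its three other substituents into a bridging geometry with its bond to C5 stretched and its bond to C3 only partly formed. The forecaster argued that such carbon shifts would be costly next to hydrogen shifts. The forecaster expected that channel 2 would have the lower barrier, and it guessed a figure for the gap.

What follows is electronic energy at B3LYP-D3/TZVP in the gas phase wherever nothing else is named, with each barrier counted from the reactant as the data set optimised it on its own. The energies are the RGD1 data set's own, at B3LYP-D3/TZVP; the set assigned each saddle point to its reaction with a trained classifier and reports no path followed from any of them at a DFT level; bond orders and charges are ours, at B3LYP-D3(BJ)/def2-SVP on the data set's geometries. On the barriers of the two channels: the blind forecast that channel 2 would have the lower barrier holds: the barrier in electronic energy at B3LYP-D3/TZVP in the gas phase (above the reactant as the data set optimised it on its own) on channel 1, 85.7 kcal/mol, is higher than that on channel 2, 65.3 kcal/mol. The blind forecast of 18.0 kcal/mol for the gap by which channel 2 would lie below the other, both barriers taken in electronic energy at B3LYP-D3/TZVP in the gas phase (above the reactant as the data set optimised it on its own), came out 2.4 kcal/mol too small.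

What does each saddle point look like? Bond orders are Wiberg bond orders in the IAO basis, at B3LYP-D3(BJ)/def2-SVP on the data set's geometries. For the hydrogen shift, the optimised structure has lengths of 1.22 Å for C3-H5 and 1.65 Å for C5-H5 and 1.70 Å for C2-C3 at the transition state of channel 2. On how far each has come: C3-H5 stands at 70% of its change in bond order, C5-H5 stands at 76% of its change in bond order, and C2-C3 stands at 27% of its change in bond order.

And where the group on the move is C6? The carbon shift shows lengths of 1.91 Å for C6-C3 and 1.66 Å for C2-C3 and 2.32 Å for C5-C6 at the transition state of channel 1. By bond order, C6-C3 stands at 54% of its change in bond order, C2-C3 stands at 27% of its change in bond order, and C5-C6 stands at 73% of its change in bond order.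

What can be said of the two barriers side by side? The barrier in electronic energy at B3LYP-D3/TZVP in the gas phase (above the reactant as the data set optimised it on its own) of channel 2 lies 20.4 kcal/mol below that of channel 1. No winner is named among these channels: the data set holds further channels from this reactant that are not told here.

What of the two product sides? The reaction energy in electronic energy at B3LYP-D3/TZVP in the gas phase (between the molecules of the two sides, each as the data set optimised it on its own) on channel 2, 24.2 kcal/mol, is higher than that on channel 1, 16.5 kcal/mol.

Which of the changing bonds stand apart within each saddle point? C2-C3 breaks in both channels, and each comparison is made against it. For the hydrogen shift: at the transition state of channel 2, C3-H5 is further along than C2-C3, and at the transition state of channel 2, C2-C3 is less advanced than C5-H5. For the carbon shift: at the transition state of channel 1, C6-C3 is further along than C2-C3, and C5-C6 is further along than C2-C3 at the transition state of channel 1.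

And where does each saddle point stand between the reactant and the products? The transition state is central in both channels.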